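We begin at the board with the step as drawn: `c1nc2c(nc3c([C@]4([N:6](CCC[CH2:2][Br:5])CCCC4)c4ccccc-34)n2c1)O>>c1cc2c(-c3c([C@@]42[N+:6]2(CCCC4)[CH2:2]CCC2)n2c(ncc2)c(n3)O)cc1.[Br-:5]`. The forecaster thought of charge the moment these structures went up. The drawing shows a displacement of bromide by an amine of the same chain, which closes a ring. Let us read the labels off the drawing. N6 carries a four-carbon chain that ends in C2, and C2 carries Br5. N6-C2 forms and C2-Br5 breaks. On the left we count one neutral molecule, and on the right a cation and a bromide anion.

The forecaster reasoned that separating charge in the gas phase should make the step considerably harder. The only relief it pictured was the attraction between the departing bromide and the developing ammonium center. The forecaster reasoned that N6 should help as a fairly electron-rich amine. The forecaster expected a five-membered closure to be favorable. It argued that the short tether would prevent a perfectly linear approach and that the angle at C2 should bend at some cost in energy. The forecaster judged these pulls against one another and concluded with a single figure for the barrier.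

For the transition state the forecaster reasoned that charge separation in the gas phase should demand substantial ionization of the carbon-bromine bond before nitrogen bonding brought much gain. It expected C2-Br5 to be stretched beyond its normal length. It expected N6-C2 to be fairly short and clearly longer than a finished ammonium bond.

That is everything the structures alone offered, so let us now write the calculated numbers beside it. The zero is the path's first minimum, in gas-phase electronic energy. OrbMol v2 (a neural network potential) provided both geometries and energies.

How high is the barrier? The calculation finds a 34.1 kcal/mol barrier. The blind forecast of 25.0 kcal/mol for the barrier lies 9.1 kcal/mol under the calculated value. For the step as a whole we note a reaction energy that comes to 8.2 kcal/mol from start to end of the path, where the products stay together as an ion pair. A single initial conformer lies behind the barrier.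

Now we draw the transition state itself. The Wiberg bond orders come from GFN2-xTB. The saddle point carries N6-C2 with a bond order of 0.37 in the transition structure, alongside C2-Br5 with a bond order of 0.51.

What about the lengths there? The forming bond comes first on our board, and the optimised structure shows N6-C2 at 1.98 Å at the saddle. The guess of 2.05 Å for N6-C2 is 0.07 Å longer than the calculated value. For scale we write beside it N6-C2 measuring 1.52 Å at the path's end.

Then comes the carbon-bromine bond, and we set the two pictures side by side, with C2-Br5 at 1.95 Å at the path's start and C2-Br5 measuring 2.53 Å at the transition state. The forecast of 2.55 Å for C2-Br5 is 0.02 Å longer than the calculated value. The potential was built to copy ωB97M-V in def2-TZVPD. The uphill reaction energy belongs to the gas phase. A polar solvent stabilises the ammonium and bromide ions, and there such a ring closure runs downhill.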